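`s1nc(C)nc1C1C[N:7](Cc2ccccc2)CCC=1.[CH3:9][Br:6]`

How far from C9 do N7 and Br6 stand at the saddle point of this step? I write the reaction down: `s1nc(C)nc1C1C[N:7](Cc2ccccc2)CCC=1.[CH3:9][Br:6]>>Cc1nsc(C2=CCC[N@@+:7](Cc3ccccc3)([CH3:9])C2)n1.[Br-:6]`. The drawing shows a substitution of halide by a tertiary amine.

I read the substrate now. N7 sits in a six-membered ring that holds one carbon-carbon double bond. N7 carries three carbons: two of that ring and the methylene of the benzyl group. One carbon of the double bond bears a second ring, a five-membered one with sulfur and two nitrogens. That is the amine settled. Now the other partner. C9 is a methyl carbon with three hydrogens and Br6 on it. In the product N7 carries four carbons and a positive formal charge, and Br6 stands alone as bromide. I count two changes, both at C9. N7-C9 forms. C9-Br6 breaks.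

What is the bond to be broken like in the bromomethane? I note a C9-Br6 separation of 1.94 Å at the start of the path. What are the two distances at the transition state? I find N7-C9 of length 1.95 Å and C9-Br6 at 2.47 Å at the transition state. For comparison I take N7-C9 measuring 1.50 Å in the path's last minimum.

Next, how much bonding does each of the two bonds carry at the saddle point? I fix the convention: GFN2-xTB gave the Wiberg bond orders and the charges. I read a bond order of 0.38 for N7-C9 in the transition structure and a bond order of 0.55 for C9-Br6.

Which partner gives electrons? The substrate has given up charge at the transition state, and the bromomethane has taken up charge at the transition state.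

One question remains: how high is this step? The scale is gas-phase electronic energy, from the separate molecules, unless said otherwise. A neural network potential named OrbMol v2 supplied energies and structures. For this step I write down a barrier that comes to 23.8 kcal/mol. One starting conformer lies behind the barrier. The potential approximates ωB97M-V/def2-TZVPD.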